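A: Here is the step as drawn: `C[Si](C)(C)O[C:4](=[CH2:7])[CH2:2][O:8][C:5]#[N:6]>>C[Si](C)(C)O[C:4]([CH2:7][N:6]=[C:5]=[O:8])=[CH2:2]`. The forecaster pictured the cyanate end as an electron-poor unit and the allyl part as its electron-rich partner.

B: Before the reasoning goes on, what does the drawing itself tell us?

A: The step drawn here, read from left to right, is a [3,3]-sigmatropic rearrangement of an allylic cyanate or thiocyanate to an isocyanate or isothiocyanate.

A: C4 carries the trimethylsiloxy group and the double bond to C7. C2 carries O8, and O8 is joined to C5, which is triple-bonded to N6. Counting C7, C4, C2, O8, C5 and N6, the reacting atoms form a ring of six atoms. N6-C7 forms and O8-C2 breaks. C2-C4 rises to a double bond, C4-C7 drops to a single bond, C5-O8 rises to a double bond, and N6-C5 drops to a double bond.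

B: What role did the forecaster give the silicon-bearing group?

A: The siloxy group on C4 was expected to make the double bond electron-rich. That, the forecaster argued, should ease bond formation at C7 toward the nitrogen, which it mistook for the electrophilic atom (in a cyanate that is the carbon), and should stabilize the partial positive charge on the allyl fragment as O8-C2 loosened.

B: And how did that reasoning reach a barrier?

A: The forecaster judged the isocyanate far more stable than the cyanate, and it reasoned that the step would run strongly downhill. From this the forecaster inferred a barrier below that of a plain all-carbon rearrangement.

B: What shape was the crossing point supposed to have?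

A: The forecaster argued that so downhill a step should cross early. It expected the breaking O8-C2 bond to be only moderately stretched and the forming N6-C7 bond to stay long.

B: Then to the computed geometry. Is there a true saddle point?

A: The calculation locates one with a single imaginary frequency of 289i cm-1.

B: Take the bond that breaks.

A: It runs from an O8-C2 distance of 1.46 Å at the reactant end of the path to an O8-C2 distance of 2.06 Å at the transition state. The forecast of 1.98 Å for O8-C2 was 0.08 Å too short, which counts as a hit.

B: And the bond that forms?

A: The computed geometry has an N6-C7 distance of 2.48 Å. The forecast of 2.25 Å for N6-C7 was 0.23 Å too short.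

B: Lengths alone leave open how far each bond has come. What do the electrons say?

A: Charges are IAO charges and bond orders are Wiberg bond orders in the IAO basis, at B3LYP-D3(BJ)/def2-SVP. The optimised structure has O8-C2 with a bond order of 0.34 at the transition state and N6-C7 with a bond order of 0.17. O8-C2 has covered 61% of the way to its product bond order, and N6-C7 has covered 17% of the way to its product bond order. The two forming and breaking bonds have made 39% of their change in bond order on average. The blind forecast that the transition state would be early holds: this is an early transition state.

B: What about the sequence along the path?

A: Along the path O8-C2 changes before N6-C7, and along the path the bonds change in one stage. The computed path has a synchronicity of 0.44 at the transition state. In the motion itself, O8-C2 makes up 57% of the stretching of the two forming and breaking bonds in the imaginary mode, and N6-C7 makes up 43% of the stretching of the two forming and breaking bonds in the imaginary mode.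

B: And the remaining bonds of the ring?

A: The carbon chain shows C2-C4 with a bond order of 1.33 at the transition state and C4-C7 with a bond order of 1.50. The cyanate unit shows C5-O8 with a bond order of 1.51 and N6-C5 with a bond order of 2.39.

B: What do the two ends of that unit carry?

A: Oxygen goes with -0.28 e on O8 at the reactant end of the path and -0.38 e on O8 at the transition state. Nitrogen goes with -0.33 e on N6 at the reactant end of the path and -0.40 e on N6 at the transition state.

B: Now the energies.

A: What follows is free energy (harmonic, 1 M) at ωB97M-V/def2-TZVP on geometries from B3LYP-D3(BJ)/def2-SVP in the gas phase wherever nothing else is named, with each barrier counted from the reactant at its lowest located minimum. The whole step comes with a -28.1 kcal/mol reaction energy in free energy (harmonic, 1 M) between the separate, relaxed molecules of the two sides at ωB97M-V/def2-TZVP//B3LYP-D3(BJ)/def2-SVP in the gas phase.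

B: Does a continuum medium move the climb?

A: Going from the gas phase to the SMD (solvation model based on density) continuum model of acetonitrile at B3LYP-D3(BJ)/def2-SVP, in electronic energy, lowers the barrier, counted from the reactant at its lowest located minimum, by 1.9 kcal/mol. For the other medium, going from the gas phase to the SMD (solvation model based on density) continuum model of toluene at B3LYP-D3(BJ)/def2-SVP, in electronic energy, lowers the barrier, counted from the reactant at its lowest located minimum, by 1.2 kcal/mol.

B: And the barrier itself?

A: With the saddle point and the minima on both sides kept as optimised at B3LYP-D3(BJ)/def2-SVP, the barrier in free energy (harmonic, 1 M) above the reactant at its lowest located minimum in the gas phase comes to 17.4 kcal/mol at B3LYP-D3(BJ)/def2-SVP, 15.3 kcal/mol at B3LYP-D3(BJ)/6-31G(d), 24.8 kcal/mol at M06-2X/def2-TZVP, 18.7 kcal/mol at PBE0-D3(BJ)/def2-TZVP and 22.1 kcal/mol at ωB97M-V/def2-TZVP. The blind forecast of 21.0 kcal/mol for the barrier in free energy (harmonic, 1 M) above the reactant at its lowest located minimum at ωB97M-V/def2-TZVP//B3LYP-D3(BJ)/def2-SVP in the gas phase was 1.1 kcal/mol too low, which counts as a hit.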